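`C[C:7](C)=[N+:2]=[N-:5].C[C:9](C)=[CH2:3]>>C[C:7]1(C)[N:2]=[N:5][CH2:3][C:9]1(C)C`

`C[C:7](C)=[N+:2]=[N-:5].CC(=O)[C:9](C)=[CH2:3]>>CC(=O)[C@:9]1(C)[C:7](C)(C)[N:2]=[N:5][CH2:3]1`

As drawn, from left to right, either reaction is a 1,3-dipolar cycloaddition of a diazo compound to an alkene.

Both reactions start from the same diazo compound: a chain of C7, N2 and N5, with two methyl groups on C7, a formal plus charge on N2 and a formal minus charge on N5. Both alkenes have the same reacting part as well: a methylene carbon, C3, double-bonded to C9, and C9 carries one methyl group in each. In both reactions two bonds form, C7-C9 and N5-C3. C7-N2 drops to a single bond, C9-C3 drops to a single bond, and no bond breaks outright. In the methyl member the second group on C9 is another methyl. In the acetyl member that group is an acetyl group, joined to C9 through its carbonyl carbon. The changed group sits directly on C9, an atom that gains a bond. Each product is a five-membered ring of C7, N2, N5, C3 and C9, with a double bond between N2 and N5 and two methyl groups on C7. The methyl member's product has two methyl groups on C9. The acetyl member's product has a methyl and the acetyl group on C9, which makes C9 a stereocentre, and the carbonyl stands outside the ring, unchanged.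

The numbers compared are electronic energies in the gas phase; each structure is the one optimised at B3LYP-D3(BJ)/def2-SVP, whatever the level of its energy; at 1.0 kcal/mol or less a gap counts as too close to call; a barrier means, for both members, the height above the separated molecules.

For the methyl member the barrier at B3LYP-D3(BJ)/def2-SVP is 14.4 kcal/mol, for the acetyl member it is 6.7 kcal/mol; between the two lies a gap of 7.7 kcal/mol, the acetyl member being the lower.

The methyl member's barrier stands at 17.2 kcal/mol and the acetyl member's at 9.7 kcal/mol at B3LYP-D3(BJ)/def2-TZVP: the two lie 7.5 kcal/mol apart, and the acetyl member has the lower barrier.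

The barriers move by +2.8 kcal/mol for the methyl member and by +3.0 kcal/mol for the acetyl member between B3LYP-D3(BJ)/def2-SVP and B3LYP-D3(BJ)/def2-TZVP: the gap (the acetyl member's barrier less the methyl member's) goes from -7.7 kcal/mol to -7.5 kcal/mol and so moves by 0.2 kcal/mol.

Over 122 counted pairs, made of 139 reactions of this class, by size, the median move is 2.4 kcal/mol for a barrier and 0.3 kcal/mol for a gap, and eight gaps of ten move by 0.6 kcal/mol or less; 102 of the pairs have a gap that is called at B3LYP-D3(BJ)/def2-SVP: at B3LYP-D3(BJ)/def2-TZVP the order is kept in 99 of these, turned round in none and too close to call in 3; this pair is among those counted.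

Should a further pair of this class come up, the estimate of the gap at B3LYP-D3(BJ)/def2-TZVP is the gap at B3LYP-D3(BJ)/def2-SVP, to within 0.6 kcal/mol in eight cases of ten; a single barrier is another matter: its median move, 2.4 kcal/mol, is at least twice the gap's, 0.3 kcal/mol; the 0.6 kcal/mol comes from the spread of the gaps' moves and says nothing of the error of either level.

This pair's gap moves by 0.2 kcal/mol, within the allowance of 0.6 kcal/mol; and the order stands: the lower barrier is the acetyl member's at B3LYP-D3(BJ)/def2-SVP and at B3LYP-D3(BJ)/def2-TZVP.

How often such an estimate holds was counted on some computed cases of the class; for further cases it may hold less often.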